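`C[Si](C)(C)[C@H:2]1[CH:9]=[CH:1][O:8]1>>C[Si](C)(C)/[CH:2]=[CH:9]/[CH:1]=[O:8]`

`CC[C@H:2]1[CH:9]=[CH:1][O:8]1>>CC/[CH:2]=[CH:9]/[CH:1]=[O:8]`

As drawn, from left to right, either reaction is a four-electron ring opening of a 2H-oxete.

Both reactions start from the same ring and open it at the same place. Each reactant is a four-membered ring that holds one oxygen atom and one carbon-carbon double bond. Its ring atoms run C2, C9, C1, O8, with the double bond between C1 and C9. In both members O8-C2 breaks, and no new bond joins atoms that were apart. Along the opened chain C9-C2 rises to a double bond, O8-C1 rises to a double bond, and C1-C9 drops to a single bond. The group that differs stands on C2, the atom that loses its bond to O8: a trimethylsilyl group, attached through silicon, in the trimethylsilyl member, and an ethyl group, attached through its methylene carbon, in the ethyl member. Each product is an open-chain unsaturated aldehyde, with C1 as the aldehyde carbon, O8 as its oxygen, and the group on C2 at the other end of the chain.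

For either member a barrier is the height above the reactant at its lowest located minimum; at 1.0 kcal/mol or less a gap counts as too close to call; the kind of energy and the medium stay the same throughout: electronic energy, in the gas phase; each structure is the one optimised at B3LYP-D3(BJ)/def2-SVP, whatever the level of its energy.

The trimethylsilyl member's barrier stands at 31.4 kcal/mol and the ethyl member's at 28.8 kcal/mol at M06-2X/def2-TZVP; the ethyl member's is the lower by 2.6 kcal/mol.

At ωB97M-V/def2-TZVP the calculation gives 28.3 kcal/mol for the trimethylsilyl member and 25.8 kcal/mol for the ethyl member; between the two lies a gap of 2.5 kcal/mol, the ethyl member being the lower.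

From M06-2X/def2-TZVP to ωB97M-V/def2-TZVP the trimethylsilyl member's barrier moves by -3.1 kcal/mol and the ethyl member's by -3.0 kcal/mol; taken as the ethyl member's barrier less the trimethylsilyl member's, the gap is -2.6 kcal/mol at M06-2X/def2-TZVP and -2.5 kcal/mol at ωB97M-V/def2-TZVP, a move of 0.1 kcal/mol.

Taking the counted pairs of the class together, 368 pairs of 264 reactions, 2.6 kcal/mol is the median size of a barrier's move and 0.2 kcal/mol that of a gap's; eight of ten gaps move by 0.4 kcal/mol or less; among the 296 pairs with a called gap at M06-2X/def2-TZVP the order is the same at ωB97M-V/def2-TZVP for 288, the other way round for none and too close to call for 8; this pair is one of those counted.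

With a further pair of the class in view, the gap at ωB97M-V/def2-TZVP is estimated as the gap at M06-2X/def2-TZVP, plus or minus 0.4 kcal/mol in eight cases of ten; a barrier by itself moves by 2.6 kcal/mol in the median, at least twice as far as a gap (0.2 kcal/mol); these numbers are on the change of level alone, not on how true either level is.

For this pair the gap's move is 0.1 kcal/mol: within the 0.4 kcal/mol that covers eight cases of ten; the pair's order holds: the ethyl member has the lower barrier at M06-2X/def2-TZVP and at ωB97M-V/def2-TZVP.

How often such an estimate holds was counted on some computed cases of the class; for further cases it may hold less often.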